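Bonds to track in `CCC[c:1]1[n:4][n:9][n:2](C)[n:7]1>>CCC[C:1]#[N+:7][N-:2]C.[N:4]#[N:9]`: two break, C1-N4 and N2-N9, and none forms. The reactant `CCC[c:1]1[n:4][n:9][n:2](C)[n:7]1` is a five-membered ring of one carbon and four nitrogens. A propyl chain stands on C1 and a methyl group on N2. Break the two bonds and N4 and N9 leave as `N#N`, while the remaining atoms open into the chain `CCC[C:1]#[N+:7][N-:2]C`. In that drawing C1 and N7 share a triple bond, N7 carries a positive charge and N2 a negative one. As drawn, from left to right, this step is a loss of dinitrogen from a 2,5-disubstituted tetrazole to a nitrile imine.

How high is the saddle point in plain electronic energy? What happens to that number as the kind of energy changes, and what happens when the level changes on fixed geometries? Where does the path end?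

Convention first: unless something else is named, an energy here is an electronic energy at ωB97M-V/def2-TZVP on geometries from B3LYP-D3(BJ)/def2-SVP in the gas phase, and a barrier is counted from the minimum at the reactant end of the path. The climb to the saddle point comes out as a barrier of 50.7 kcal/mol in electronic energy above the minimum at the reactant end of the path at ωB97M-V/def2-TZVP//B3LYP-D3(BJ)/def2-SVP in the gas phase.

Now the kinds of energy, starting from that bare electronic figure. With zero-point energy included, the calculation has a barrier of 47.0 kcal/mol in electronic energy with zero-point energy above the minimum at the reactant end of the path at ωB97M-V/def2-TZVP//B3LYP-D3(BJ)/def2-SVP in the gas phase. Enthalpy comes next, as a barrier of 47.6 kcal/mol in enthalpy above the minimum at the reactant end of the path at ωB97M-V/def2-TZVP//B3LYP-D3(BJ)/def2-SVP in the gas phase. The free energy of activation is the free-energy gap between the saddle point and the reactant minimum at a given temperature and standard state, the quantity that goes into a rate constant. The harmonic treatment gives a barrier of 46.8 kcal/mol in free energy (harmonic, 1 atm) above the minimum at the reactant end of the path at ωB97M-V/def2-TZVP//B3LYP-D3(BJ)/def2-SVP in the gas phase. Treating the low modes after Grimme gives a barrier of 46.6 kcal/mol in free energy (low modes after Grimme, 1 atm) above the minimum at the reactant end of the path at ωB97M-V/def2-TZVP//B3LYP-D3(BJ)/def2-SVP in the gas phase. Back in the harmonic treatment, moving the standard state to molar concentration brings a barrier of 46.8 kcal/mol in free energy (harmonic, 1 M) above the minimum at the reactant end of the path at ωB97M-V/def2-TZVP//B3LYP-D3(BJ)/def2-SVP in the gas phase. With the low modes after Grimme, the same move brings a barrier of 46.6 kcal/mol in free energy (low modes after Grimme, 1 M) above the minimum at the reactant end of the path at ωB97M-V/def2-TZVP//B3LYP-D3(BJ)/def2-SVP in the gas phase.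

Next, the level of theory, with the structures held fixed. Keeping the structures of the saddle point and of the minima on both sides as B3LYP-D3(BJ)/def2-SVP gave them, the barrier in electronic energy above the minimum at the reactant end of the path in the gas phase is 43.9 kcal/mol at B3LYP-D3(BJ)/def2-SVP, 49.5 kcal/mol at M06-2X/6-311+G(d,p), 52.7 kcal/mol at PBE0-D3(BJ)/def2-SVP, 50.1 kcal/mol at PBE0-D3(BJ)/def2-TZVP and 50.7 kcal/mol at ωB97M-V/def2-TZVP. Set against the geometry's own level, in electronic energy in the gas phase, the change from B3LYP-D3(BJ)/def2-SVP to M06-2X/6-311+G(d,p)//B3LYP-D3(BJ)/def2-SVP raises the barrier, counted from the minimum at the reactant end of the path, by 5.6 kcal/mol. Then, in electronic energy in the gas phase, the change from B3LYP-D3(BJ)/def2-SVP to PBE0-D3(BJ)/def2-SVP//B3LYP-D3(BJ)/def2-SVP raises the barrier, counted from the minimum at the reactant end of the path, by 8.8 kcal/mol. Finally, in electronic energy in the gas phase, the change from B3LYP-D3(BJ)/def2-SVP to PBE0-D3(BJ)/def2-TZVP//B3LYP-D3(BJ)/def2-SVP raises the barrier, counted from the minimum at the reactant end of the path, by 6.2 kcal/mol.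

Last, where the step leads. The step ends with a reaction energy of 24.2 kcal/mol in electronic energy between the minima at the two ends of the path at B3LYP-D3(BJ)/def2-SVP in the gas phase. The same path has a reaction energy of 25.8 kcal/mol in electronic energy between the minima at the two ends of the path at ωB97M-V/def2-TZVP//B3LYP-D3(BJ)/def2-SVP in the gas phase.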